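Question: for the loss of carbon dioxide from the bicyclic lactone `CC1(C)[C@@H](C#N)[C@@H:3]2[C:5](=O)[O:9][C@H:1]1[CH:7]=[CH:6]2`, describe the bond changes and follow them along the computed path from reactant to products.

The drawn structure gives the setting. A lactone bridge spans a six-membered carbon ring. Its carbonyl carbon C5 is attached to the ring carbon C3, and its ring oxygen O9 is attached to the ring carbon C1. C3 has as its other ring neighbours the alkene carbon C6 and the carbon that bears the cyano group. C1 has as its other ring neighbours the alkene carbon C7 and the quaternary carbon that bears two methyl groups. C6 and C7 are joined by the only carbon-carbon double bond of the reactant.

The products are `O=[C:5]=[O:9]` and the cyclohexadiene `CC1(C)[C@@H](C#N)[CH:3]=[CH:6][CH:7]=[CH:1]1`. To reach them, C3-C5 breaks and C1-O9 breaks, which frees the bridge as a molecule of its own. Within the bridge, O9-C5 rises to a double bond. In the carbon ring, C3-C6 rises to a double bond, C7-C1 rises to a double bond, and C6-C7 drops to a single bond. The cyano group and the two methyl groups are carried through unchanged.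

Three things are open. Do the two breaking bonds change in one stage, and in which order? Where on the path does the transition state lie? How high is the barrier?

Two conventions are needed for what comes next: by bond order is meant the Wiberg bond order in the IAO basis, and energies are given in electronic energy at B3LYP-D3(BJ)/def2-SVP in the gas phase, unless something else is named, and a barrier is counted from the minimum at the reactant end of the path.

The place to look on the climb is the pair of bonds that hold the bridge, one at the carbon end and one at the oxygen end. The calculation gives a point where, 25% into the stretch of the path in which the bonds change, the electronic energy at B3LYP-D3(BJ)/def2-SVP in the gas phase stands at 23.9 kcal/mol above the minimum at the reactant end of the path; C3-C5 is 1.57 Å long (bond order 0.86), C1-O9 is 1.93 Å long (0.61).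

How many stages does the path have, and what is the sequence of the two breaking bonds? According to the calculation, the path has a single stage, and along the path C3-C5 lags behind C1-O9.

Where is the top? The calculation finds that the transition state comes at 54% of the stretch of the path in which the bonds change. For the height of this top it gives a barrier of 33.6 kcal/mol in electronic energy above the minimum at the reactant end of the path at B3LYP-D3(BJ)/def2-SVP in the gas phase. The calculation also gives a barrier of 40.5 kcal/mol in electronic energy above the minimum at the reactant end of the path at ωB97M-V/def2-TZVP//B3LYP-D3(BJ)/def2-SVP in the gas phase.

What remains is the product end, where the question is how much is left of the two contacts between the departing bridge and the ring carbons. The calculation gives a point where, 97% into the stretch of the path in which the bonds change, the electronic energy at B3LYP-D3(BJ)/def2-SVP in the gas phase stands at 15.9 kcal/mol above the minimum at the reactant end of the path; C3-C5 is 2.36 Å long (bond order 0.09), C1-O9 is 2.49 Å long (0.02).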